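A: The forecaster saw the drawn step, `Br[C:5]([O:8][CH2:9][CH:4]=[CH2:2])=[CH2:7]>>Br[C:5](=[O:8])[CH2:7][CH2:2][CH:4]=[CH2:9]`, the list of bonds that change, and the boat shape of the ring of six reacting atoms. It saw no energy, no length and no bond order.

B: What do the drawings alone say?

A: In `[CH2:2]=[CH:4][CH2:9][O:8][C:5](=[CH2:7])Br` an allyl group hangs on O8, and O8 sits on C5, which also carries the bromine and the methylene end C7. In `[CH2:9]=[CH:4][CH2:2][CH2:7][C:5](=[O:8])Br` the oxygen is a carbonyl oxygen. C7-C2 forms. O8-C9 breaks. The ring runs through C7, C5, O8, C9, C4 and C2.

B: How did the forecaster get from there to a barrier?

A: The forecaster reasoned that the boat puts the two three-atom parts of the ring in an eclipsed relationship, and it thought that this would cost energy compared with a chair. The bromine on C5 was expected to change the barrier neither way to any extent worth counting.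

B: And the geometry?

A: The forming carbon-carbon contact was expected to be long for a bond in the making, and the forecaster thought that the boat would stretch it further than a chair would. The breaking carbon-oxygen bond was expected to be stretched clearly beyond a normal single bond.

B: Where on the path did it put the saddle point?

A: The forecaster assumed that making and breaking would go roughly in parallel, so it expected a central transition state.

B: Then the computed geometry. Start with the new bond.

A: The optimised saddle point has C7-C2 at 2.56 Å at the transition state, on the way to C7-C2 at 1.54 Å at the product end of the path. The blind forecast of 2.30 Å for C7-C2 at the transition state came out 0.26 Å too short.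

B: The ether bond?

A: It begins as O8-C9 at 1.42 Å at the reactant end of the path and the saddle point shows O8-C9 at 1.94 Å at the transition state. On this length, the forecast of 1.93 Å for O8-C9 came out 0.01 Å too short, which counts as a hit.

B: How high is the climb? State the convention before any energy.

A: Throughout, the level is ωB97M-V/def2-TZVP//B3LYP-D3(BJ)/def2-SVP in the gas phase and the energies are given in electronic energy, unless something else is named; a barrier is counted from the reactant at its lowest located minimum. The functionals spread out: with the saddle point and the minima on both sides kept as optimised at B3LYP-D3(BJ)/def2-SVP, the barrier in electronic energy above the reactant at its lowest located minimum in the gas phase comes to 20.2 kcal/mol at B3LYP-D3(BJ)/def2-SVP, 18.4 kcal/mol at B3LYP-D3(BJ)/def2-TZVP, 27.2 kcal/mol at M06-2X/6-31G(d), 22.8 kcal/mol at PBE0-D3(BJ)/def2-TZVP and 26.9 kcal/mol at ωB97M-V/def2-TZVP. For the boat path the calculation arrives at a 26.9 kcal/mol barrier in electronic energy above the reactant at its lowest located minimum at ωB97M-V/def2-TZVP//B3LYP-D3(BJ)/def2-SVP in the gas phase. The blind forecast of 34.0 kcal/mol for the barrier in electronic energy above the reactant at its lowest located minimum at ωB97M-V/def2-TZVP//B3LYP-D3(BJ)/def2-SVP in the gas phase came out 7.1 kcal/mol too high.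

B: What lies on the other side?

A: The product side gives a reaction energy of -29.9 kcal/mol in electronic energy between the separate, relaxed molecules of the two sides at ωB97M-V/def2-TZVP//B3LYP-D3(BJ)/def2-SVP in the gas phase.

B: Does a continuum medium change the barrier?

A: For the polar medium, going from the gas phase to the SMD (solvation model based on density) continuum model of acetonitrile at B3LYP-D3(BJ)/def2-SVP, in electronic energy, lowers the barrier, counted from the reactant at its lowest located minimum, by 2.2 kcal/mol. For the other one, going from the gas phase to the SMD (solvation model based on density) continuum model of toluene at B3LYP-D3(BJ)/def2-SVP, in electronic energy, lowers the barrier, counted from the reactant at its lowest located minimum, by 1.4 kcal/mol.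

B: Now how far each bond has come. What is meant by bond order?

A: Here the bond orders are of Wiberg's kind, in the IAO basis and the charges are IAO charges, at B3LYP-D3(BJ)/def2-SVP. The saddle point has C7-C2 with a bond order of 0.23 at the transition state and O8-C9 with a bond order of 0.41. In terms of progress, C7-C2 has covered 23% of the way to its product bond order, while O8-C9 has covered 55% of the way to its product bond order. Making and breaking thus go less in parallel than the forecaster assumed, with breaking ahead.

B: The four bonds that only change their order?

A: On the oxygen side stand C5-O8 with a bond order of 1.46 and C7-C5 with a bond order of 1.56. In the allyl part one finds C9-C4 with a bond order of 1.35 and C4-C2 with a bond order of 1.61.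

B: Is there any break in the path?

A: Along the path the bonds change in one stage, and along the path C7-C2 lags behind O8-C9. The measure of evenness is a synchronicity of 0.58 at the transition state.

B: And the two main bonds averaged?

A: On average the two forming and breaking bonds stand at 39% of their change in bond order at the transition state.

B: Which leaves the position of the saddle point.

A: The blind forecast that the transition state would be central does not hold: the transition state is early.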